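Take the groups in `C1CC[CH:3]=[N+:5]([O-:1])C1.C/[CH:6]=[CH:9]\C(F)(F)F>>C[C@@H:6]1[C@H:3]2CCCC[N:5]2[O:1][C@@H:9]1C(F)(F)F`. In the six-membered ring of the left-hand molecule, C3 carries one hydrogen and is double-bonded to N5, and N5 carries O1, with a formal positive charge on N5 and a formal negative charge on O1. In the other molecule C6 carries a methyl group and C9 a trifluoromethyl group, and these two groups stand on the same side of the double bond.

Two bonds form, C3-C6 and O1-C9. C3-N5 drops to a single bond. C6-C9 drops to a single bond as well. The step drawn here, read from left to right, is a 1,3-dipolar cycloaddition of a nitrone to an alkene. The transition state is exo, and its reacting atoms form a ring of five.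

What number does the barrier of this saddle point take? What becomes of that number when the kind of energy changes, and what when the level changes? The level is ωB97M-V/def2-TZVP//B3LYP-D3(BJ)/def2-SVP in the gas phase, the energies are given in electronic energy and a barrier is counted from the separated molecules, unless something else is named. On that footing the calculation finds a barrier of 13.3 kcal/mol at ωB97M-V/def2-TZVP//B3LYP-D3(BJ)/def2-SVP in the gas phase, in electronic energy, above the separated molecules.

What happens once the vibrations are counted? Zero-point energy gives a barrier of 14.8 kcal/mol at ωB97M-V/def2-TZVP//B3LYP-D3(BJ)/def2-SVP in the gas phase, in electronic energy with zero-point energy, above the separated molecules. Enthalpy, the next kind, gives a barrier of 14.3 kcal/mol at ωB97M-V/def2-TZVP//B3LYP-D3(BJ)/def2-SVP in the gas phase, in enthalpy, above the separated molecules.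

And free energy? Its harmonic form comes out as a barrier of 28.5 kcal/mol at ωB97M-V/def2-TZVP//B3LYP-D3(BJ)/def2-SVP in the gas phase, in free energy (harmonic, 1 atm), above the separated molecules.

How are the low modes handled? The treatment after Grimme gives each vibration an entropy between that of a harmonic oscillator and that of a free rotor, closer to the rotor the softer the vibration, while zero-point energy and enthalpy stay harmonic. This treatment brings a barrier of 29.0 kcal/mol at ωB97M-V/def2-TZVP//B3LYP-D3(BJ)/def2-SVP in the gas phase, in free energy (low modes after Grimme, 1 atm), above the separated molecules. At the level of the geometry, going from electronic energy to free energy (low modes after Grimme, 1 atm) at B3LYP-D3(BJ)/def2-SVP in the gas phase raises the barrier, counted from the separated molecules, by 15.7 kcal/mol.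

What does the standard state do? With the molar standard state, the harmonic form comes out as a barrier of 26.6 kcal/mol at ωB97M-V/def2-TZVP//B3LYP-D3(BJ)/def2-SVP in the gas phase, in free energy (harmonic, 1 M), above the separated molecules. The treatment after Grimme, on that same standard state, comes out as a barrier of 27.1 kcal/mol at ωB97M-V/def2-TZVP//B3LYP-D3(BJ)/def2-SVP in the gas phase, in free energy (low modes after Grimme, 1 M), above the separated molecules.

What do other levels give on the same geometries? With the saddle point and the minima on both sides kept as optimised at B3LYP-D3(BJ)/def2-SVP, the barrier in electronic energy above the separated molecules in the gas phase comes to 7.6 kcal/mol at B3LYP-D3(BJ)/def2-SVP, 8.9 kcal/mol at M06-2X/6-31G(d), 14.6 kcal/mol at M06-2X/def2-TZVP, 13.8 kcal/mol at ωB97X-D/6-311+G(d,p) and 13.3 kcal/mol at ωB97M-V/def2-TZVP.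

How far does each stand from the level of the geometry? Going from B3LYP-D3(BJ)/def2-SVP to M06-2X/6-31G(d)//B3LYP-D3(BJ)/def2-SVP, in electronic energy in the gas phase, raises the barrier, counted from the separated molecules, by 1.3 kcal/mol. In the same way, going from B3LYP-D3(BJ)/def2-SVP to M06-2X/def2-TZVP//B3LYP-D3(BJ)/def2-SVP, in electronic energy in the gas phase, raises the barrier, counted from the separated molecules, by 7.0 kcal/mol. Likewise, going from B3LYP-D3(BJ)/def2-SVP to ωB97X-D/6-311+G(d,p)//B3LYP-D3(BJ)/def2-SVP, in electronic energy in the gas phase, raises the barrier, counted from the separated molecules, by 6.2 kcal/mol.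

Where does the step lead? The path ends with a -24.3 kcal/mol reaction energy at B3LYP-D3(BJ)/def2-SVP in the gas phase, in electronic energy, between the minima at the two ends of the path. The step closes with a -30.3 kcal/mol reaction energy at ωB97M-V/def2-TZVP//B3LYP-D3(BJ)/def2-SVP in the gas phase, in electronic energy, between the minima at the two ends of the path.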